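`CC(=O)c1ccc([C:1](=[O:4])[SiH3:8])cc1`

Which groups stand at the reacting atoms? The drawing settles that, with C1, O4 and Si8 labelled: `CC(=O)c1ccc([C:1](=[O:4])[SiH3:8])cc1>>CC(=O)c1ccc([C:1][O:4][SiH3:8])cc1`.

The step drawn here, read from left to right, is a 1,2-shift of silicon from carbon to oxygen in an acylsilane.

What is the molecule on the left? It is a benzene ring with two carbonyl groups para to each other. One of them is an acetyl group. The other is the reacting one: its carbon C1 is attached directly to the ring, its oxygen is O4, and in place of the methyl of the acetyl group C1 carries a silyl group, whose silicon Si8 bears three hydrogens.

What is the molecule on the right? It is again a single neutral molecule, built from the same atoms. Si8 stands on O4, which makes a silyloxy group, and O4 links that group to C1. C1 is drawn with two neighbours, the ring carbon and O4, and with no hydrogen: it is a carbene carbon, attached to the ring para to the acetyl group.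

Which bonds are new and which are gone? Si8-O4 forms and Si8-C1 breaks, and C1-O4 drops to a single bond.

How does the count of neighbours read at the reacting atoms? C1 has three on the left and two on the right, while O4 has one on the left and two on the right.

Throughout this class one molecule becomes another; a reaction energy here is the product side's energy less the reactant side's, taken between the reactant and the product, each at its lowest located minimum; the geometries, the harmonic frequencies and the energies all come from one level, B3LYP-D3(BJ)/def2-SVP in the gas phase; each species counts as an ideal gas at 1 atm, 298.15 K.

The correction of this step is -0.3 kcal/mol: its reaction energy is 33.1 kcal/mol in electronic energy and 32.8 kcal/mol in free energy.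

By itself the entropy term is -0.1 kcal/mol: no molecule is gained or lost, so little free motion is traded for vibration or back; beside the entropy term stands -0.2 kcal/mol of zero-point energy and thermal enthalpy.

Leaving the class aside and counting all 14,077 computed steps in which one molecule becomes another, none larger than 26 non-hydrogen atoms, the correction has a median of 0.0 kcal/mol, and four in five lie between -1.7 kcal/mol and +2.8 kcal/mol; without a class to go by, the estimate is the electronic reaction energy itself, give or take 2.8 kcal/mol.

Narrowed to this class (105 counted steps) the median correction is -0.8 kcal/mol and four in five fall between -1.5 kcal/mol and -0.1 kcal/mol; the step told here stands inside that range.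

On a further step of the class the estimate of the reaction energy in free energy is its electronic reaction energy less 0.8 kcal/mol, give or take 0.7 kcal/mol (how far that range reaches from its median); it is the correction's spread that the margin measures: how accurate the reaction energy is at this level is another matter.

Here the rule by the count of molecules leaves 33.1 kcal/mol as it stands, and the calculation gives 32.8 kcal/mol: a gap of 0.3 kcal/mol, inside that rule's margin of 2.8 kcal/mol.

Worked with the class's median, 33.1 kcal/mol less 0.8 kcal/mol comes to 32.3 kcal/mol, 0.5 kcal/mol from the computed 32.8 kcal/mol, inside the class's margin of 0.7 kcal/mol; on this step the rule by the count of molecules is the closer of the two.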